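`c1ccc(/[CH:1]=[CH:7]/[CH2:5][O:4][C:8]#[N:9])cc1`

N9-C1 forms and O4-C5 breaks, and those two are the whole list of bonds made or lost outright. Four other bonds keep their atoms and change order. C8-O4 rises to a double bond. C5-C7 rises to a double bond. C7-C1 drops to a single bond. N9-C8 goes from the triple bond of the cyano group to a double bond.

The reactant is `N#COC/C=C/c1ccccc1`, one open chain with a phenyl ring at one end and a cyano group at the other. Walking along it with the labels, `c1ccc(/[CH:1]=[CH:7]/[CH2:5][O:4][C:8]#[N:9])cc1`: the phenyl ring sits on C1, which carries one hydrogen and is double-bonded to C7. C7 carries one hydrogen and is joined to the methylene carbon C5. C5 is joined to O4, O4 to C8, and C8 ends in N9. The phenyl ring and C5 stand on opposite sides of the carbon-carbon double bond as drawn. Apart from the phenyl ring, the reacting carbons carry hydrogens and nothing else. At the transition state the reacting atoms form a ring of six atoms: N9, C8, O4, C5, C7 and C1.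

The product is `C=C[C@@H](N=C=O)c1ccccc1`, an isocyanate, with labels `c1ccc([C@H:1]([N:9]=[C:8]=[O:4])[CH:7]=[CH2:5])cc1`. The phenyl ring and the hydrogen both stay on C1, which now has four different groups: the phenyl ring, the hydrogen, N9 and C7. It is drawn as one enantiomer. N9 is double-bonded to C8, C8 is double-bonded to O4, and O4 is now a terminal atom. C7 and C5 make up a vinyl group on C1, with C5 as a methylene end carrying two hydrogens.

As drawn, this reaction is a [3,3]-sigmatropic rearrangement of an allylic cyanate or thiocyanate to an isocyanate or isothiocyanate; a card of that class is counted over 46 such reactions that we have computed ourselves, each with a path that joins its two ends; all of them vary in the (E) group on the end carbon of the allyl part of the cyanate. At ωB97M-V/def2-TZVP//B3LYP-D3(BJ)/def2-SVP in the gas phase, all energies are electronic; a barrier counts from the minimum at the reactant end of the path. Eight of ten barriers of the card lie between 13.1 kcal/mol and 19.0 kcal/mol; the median is 18.0 kcal/mol. How far such an estimate carries, the members show: left out in turn and given the median of the others, they are missed by 1.6 kcal/mol on the mean; for 76% of them the estimate lies within two kcal/mol. Made without this reaction, the estimate is 18.0 kcal/mol. Computed for this reaction itself, the barrier is 18.0 kcal/mol. Among the card's barriers this one lies inside the span that holds eight of ten. The estimate came out exactly right, to the tenth; the card's mean error is 1.6 kcal/mol. At the saddle point, for N9-C1 the card's middle eight tenths run from 2.42 Å to 2.59 Å, the card's estimate is 2.49 Å, the calculated length 2.52 Å; for O4-C5 the card's middle eight tenths run from 2.03 Å to 2.10 Å, the card's estimate is 2.06 Å, the calculated length 2.10 Å. As judged by how far its bonds have changed, the saddle point is central.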